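Take this step, `[CH:8]#[N+:6][NH-:7].N#CC[C:2]1=[CH:5]CCCC1>>N#CC[C@@:2]12CCCC[C@@H:5]1[CH:8]=[N:6][NH:7]2`, and start with the bonds. C8-C5 forms and N7-C2 forms. C5-C2 drops to a single bond, and C8-N6, drawn triple on the left, is drawn double on the right. Atoms C2, C5, C8, N6 and N7 end up in a new ring of five, fused to the six-membered ring of carbon, and the cyanomethyl group stays on C2. The step drawn here, read from left to right, is a 1,3-dipolar cycloaddition of a nitrile imine to an alkene.

How high is the barrier of this step? And when somebody quotes you a barrier, which number do you actually have in front of you? What kind of energy is it, and what method stands behind it? Let us take those questions in turn.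

To begin with, here the level is ωB97M-V/def2-TZVP//B3LYP-D3(BJ)/def2-SVP in the gas phase, energies are told in electronic energy and a barrier is measured from the separated molecules, save where something else is named. On that footing the calculation gives a 10.1 kcal/mol barrier at ωB97M-V/def2-TZVP//B3LYP-D3(BJ)/def2-SVP in the gas phase, in electronic energy, above the separated molecules.

Now walk through the kinds of energy. What does zero-point energy do? You get an 11.4 kcal/mol barrier at ωB97M-V/def2-TZVP//B3LYP-D3(BJ)/def2-SVP in the gas phase, in electronic energy with zero-point energy, above the separated molecules. And enthalpy? Here you find a 10.9 kcal/mol barrier at ωB97M-V/def2-TZVP//B3LYP-D3(BJ)/def2-SVP in the gas phase, in enthalpy, above the separated molecules. Free energy is the next stop, and it brings a 23.0 kcal/mol barrier at ωB97M-V/def2-TZVP//B3LYP-D3(BJ)/def2-SVP in the gas phase, in free energy (harmonic, 1 atm), above the separated molecules. Change the treatment of the low modes and you read a 23.6 kcal/mol barrier at ωB97M-V/def2-TZVP//B3LYP-D3(BJ)/def2-SVP in the gas phase, in free energy (low modes after Grimme, 1 atm), above the separated molecules.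

What remains is the standard state. The standard state of a free energy for dissolved species is the reference condition in which every species is taken to be present at one fixed concentration. Move to that reference and you have a 21.1 kcal/mol barrier at ωB97M-V/def2-TZVP//B3LYP-D3(BJ)/def2-SVP in the gas phase, in free energy (harmonic, 1 M), above the separated molecules. Keep that reference and switch the low modes once again, and the calculation has a 21.7 kcal/mol barrier at ωB97M-V/def2-TZVP//B3LYP-D3(BJ)/def2-SVP in the gas phase, in free energy (low modes after Grimme, 1 M), above the separated molecules.

Next, hold the structures still and vary the method. One set of structures, the saddle point and the minima on both sides as optimised at B3LYP-D3(BJ)/def2-SVP, gives a barrier in electronic energy above the separated molecules in the gas phase of 6.3 kcal/mol at B3LYP-D3(BJ)/def2-SVP, 9.0 kcal/mol at B3LYP-D3(BJ)/def2-TZVP, 6.1 kcal/mol at PBE0-D3(BJ)/def2-SVP, 12.2 kcal/mol at ωB97X-D/def2-TZVP and 10.1 kcal/mol at ωB97M-V/def2-TZVP. Now set each method against the one that made the geometries. For the first comparison, from B3LYP-D3(BJ)/def2-SVP to B3LYP-D3(BJ)/def2-TZVP//B3LYP-D3(BJ)/def2-SVP the barrier, counted from the separated molecules, rises by 2.7 kcal/mol; both barriers are in electronic energy in the gas phase. Turning to the second functional, from B3LYP-D3(BJ)/def2-SVP to PBE0-D3(BJ)/def2-SVP//B3LYP-D3(BJ)/def2-SVP the barrier, counted from the separated molecules, moves by 0.2 kcal/mol: the two values count as about the same; both barriers are in electronic energy in the gas phase. For the third, from B3LYP-D3(BJ)/def2-SVP to ωB97X-D/def2-TZVP//B3LYP-D3(BJ)/def2-SVP the barrier, counted from the separated molecules, rises by 5.9 kcal/mol; both barriers are in electronic energy in the gas phase.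

Last, surround the molecules with a continuum. Begin with one solvent: at B3LYP-D3(BJ)/def2-SVP, in electronic energy, a conductor-like polarizable continuum model of acetonitrile in place of the gas phase raises the barrier, counted from the separated molecules, by 2.8 kcal/mol. With the other model of that solvent, at B3LYP-D3(BJ)/def2-SVP, in electronic energy, the SMD (solvation model based on density) continuum model of acetonitrile in place of the gas phase raises the barrier, counted from the separated molecules, by 2.4 kcal/mol. Now take a second solvent: at B3LYP-D3(BJ)/def2-SVP, in electronic energy, a conductor-like polarizable continuum model of toluene in place of the gas phase raises the barrier, counted from the separated molecules, by 1.5 kcal/mol. Its other model completes the set, and there at B3LYP-D3(BJ)/def2-SVP, in electronic energy, the SMD (solvation model based on density) continuum model of toluene in place of the gas phase raises the barrier, counted from the separated molecules, by 1.1 kcal/mol.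

Where does the step lead? The path has a -52.6 kcal/mol reaction energy at B3LYP-D3(BJ)/def2-SVP in the gas phase, in electronic energy, between the minima at the two ends of the path. The step also has a -60.1 kcal/mol reaction energy at ωB97M-V/def2-TZVP//B3LYP-D3(BJ)/def2-SVP in the gas phase, in electronic energy, between the minima at the two ends of the path.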